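Exam question: trace the following step along its path, from the reactant end to the product end, and say where the transition state lies, how high the barrier stands and what the reaction energy is: `N#Cc1ccc(/[CH:7]=[O+:4]/[BH3-:6])cc1>>N#Cc1ccc([CH2:7][O:4][BH2:6])cc1`.

The answer begins at the reactant end of the path, with `[BH3-:6]/[O+:4]=[CH:7]/c1ccc(C#N)cc1`. Its atoms are read off the drawing. B6 carries three hydrogens, one of them H6, and is bonded to O4. O4 is doubly bonded to C7 and bears a formal positive charge, while B6 bears a formal negative charge. C7 carries one hydrogen of its own and a benzene ring, and a cyano group stands para to C7 on that ring. H6 is bonded to B6 and has no bond to C7 as drawn.

On the other side stands `[BH2:6][O:4][CH2:7]c1ccc(C#N)cc1`. There the former H6 is bonded to C7, which now carries two hydrogens, and B6 keeps two hydrogens and its bond to O4. O4 is joined to C7 and to B6 by single bonds, and neither O4 nor B6 carries a formal charge. The benzene ring and the cyano group are drawn alike on both sides. Between the two drawings H6-C7 forms, B6-H6 breaks, and C7-O4 drops to a single bond.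

The step drawn here, read from left to right, is a hydride shift from boron to carbon in the Lewis adduct of a borane and a carbonyl compound.

What remains open is the path itself. For the numbers below, the level is B3LYP-D3(BJ)/def2-SVP in the gas phase and the energies are given in electronic energy, unless something else is named; a barrier is counted from the minimum at the reactant end of the path. For the bonds, by bond order is meant the Wiberg bond order in the IAO basis, by charge the IAO charge. The atoms to keep in view on the way are H6, B6 and C7.

Where does the transition state lie? The transition state comes at 15% of the stretch of the path in which the bonds change. How far have the bond changes come there? Judged by how far the bond changes have come at the transition state, 11% on average (under 40% early, over 60% late), the transition state is early; the per cent of the stretch says where it lies on the way, which is another measure.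

H6 is the atom to look at, with its bonds to C7 and to B6: 15% into the stretch of the path in which the bonds change, the electronic energy at B3LYP-D3(BJ)/def2-SVP in the gas phase stands at 15.4 kcal/mol above the minimum at the reactant end of the path; H6-C7 is 2.03 Å long (bond order 0.08), B6-H6 is 1.25 Å long (0.84).

How high is the barrier? The calculation gives the step a 15.4 kcal/mol barrier in electronic energy above the minimum at the reactant end of the path at B3LYP-D3(BJ)/def2-SVP in the gas phase. Right beside that comes a 13.3 kcal/mol barrier in electronic energy above the minimum at the reactant end of the path at ωB97M-V/def2-TZVP//B3LYP-D3(BJ)/def2-SVP in the gas phase.

Along the path the bonds change in one stage.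

The next look goes to the same atom, H6, and to H6-C7 and B6-H6: 75% into the stretch of the path in which the bonds change, the electronic energy at B3LYP-D3(BJ)/def2-SVP in the gas phase stands at 7.4 kcal/mol below the minimum at the reactant end of the path; H6-C7 is 1.14 Å long (bond order 0.78), B6-H6 is 1.74 Å long (0.11).

The point at 75% of that stretch is not the path's end: its energy stands 26.6 kcal/mol above the minimum at the product end of the path. The calculation finds a reaction energy of -34.0 kcal/mol in electronic energy between the minima at the two ends of the path at B3LYP-D3(BJ)/def2-SVP in the gas phase.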